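Which bonds have to be made and which broken in `[N-:3]=[N+:2]=[O:8].C1CC[C:6](C2OCCO2)=[CH:4]C1>>C1CC[C@:6]2(C3OCCO3)[O:8][N:2]=[N:3][C@@H:4]2C1`? O8-C6 and N3-C4 are the two new bonds, and neither exists on the left side. The drawing shows no bond that breaks outright: O8-N2 drops to a single bond, and C6-C4 drops to a single bond. O8 and N3 are the two ends of the three-atom chain, with N2 at its centre. C6 bears the five-membered ring with its two oxygens, C4 bears a hydrogen, and both stand in the six-membered ring of the alkene. On the right, a new five-membered ring holds O8, N2, N3, C4 and C6. The step drawn here, read from left to right, is a 1,3-dipolar cycloaddition of nitrous oxide to an alkene.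

A drawing gives no height. What has to be known is where the top of the path lies, and that takes a structure. The saddle point and the minima on both sides were optimised at B3LYP-D3(BJ)/def2-SVP, and at that saddle point the reacting atoms form a ring of five atoms. Every other level here is a single point on these structures. How high is the saddle point, and how far does the number differ from level to level? Here the level is B3LYP-D3(BJ)/def2-SVP in the gas phase, energies are told in electronic energy and a barrier is measured from the separated molecules, save where something else is named.

Begin with the geometry's own level, where the calculation arrives at a 23.6 kcal/mol barrier at B3LYP-D3(BJ)/def2-SVP in the gas phase, in electronic energy, above the separated molecules. The first single point yields a 21.7 kcal/mol barrier at B3LYP-D3(BJ)/6-31G(d)//B3LYP-D3(BJ)/def2-SVP in the gas phase, in electronic energy, above the separated molecules. The next one brings a 27.4 kcal/mol barrier at PBE0-D3(BJ)/def2-TZVP//B3LYP-D3(BJ)/def2-SVP in the gas phase, in electronic energy, above the separated molecules. What of the remaining levels? One of them stands at a 28.2 kcal/mol barrier at M06-2X/6-311+G(d,p)//B3LYP-D3(BJ)/def2-SVP in the gas phase, in electronic energy, above the separated molecules. Another comes out at a 32.6 kcal/mol barrier at M06-2X/def2-TZVP//B3LYP-D3(BJ)/def2-SVP in the gas phase, in electronic energy, above the separated molecules. The last single point supplies a 28.4 kcal/mol barrier at ωB97X-D/def2-SVP//B3LYP-D3(BJ)/def2-SVP in the gas phase, in electronic energy, above the separated molecules.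

And the two ends of the step, what separates them? The geometry's own level has a -10.0 kcal/mol reaction energy at B3LYP-D3(BJ)/def2-SVP in the gas phase, in electronic energy, between the separate, relaxed molecules of the two sides. In the same order of levels, the single points begin with a -13.6 kcal/mol reaction energy at B3LYP-D3(BJ)/6-31G(d)//B3LYP-D3(BJ)/def2-SVP in the gas phase, in electronic energy, between the separate, relaxed molecules of the two sides. Next stands a -10.7 kcal/mol reaction energy at PBE0-D3(BJ)/def2-TZVP//B3LYP-D3(BJ)/def2-SVP in the gas phase, in electronic energy, between the separate, relaxed molecules of the two sides. Then the calculation has a -16.1 kcal/mol reaction energy at M06-2X/6-311+G(d,p)//B3LYP-D3(BJ)/def2-SVP in the gas phase, in electronic energy, between the separate, relaxed molecules of the two sides, and after it a -11.3 kcal/mol reaction energy at M06-2X/def2-TZVP//B3LYP-D3(BJ)/def2-SVP in the gas phase, in electronic energy, between the separate, relaxed molecules of the two sides. The list closes with a -14.1 kcal/mol reaction energy at ωB97X-D/def2-SVP//B3LYP-D3(BJ)/def2-SVP in the gas phase, in electronic energy, between the separate, relaxed molecules of the two sides.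

One question remains for a sceptic: what separates each barrier from the one at the geometry's own level? Take the levels once more in that order. In electronic energy in the gas phase, the change from B3LYP-D3(BJ)/def2-SVP to B3LYP-D3(BJ)/6-31G(d)//B3LYP-D3(BJ)/def2-SVP lowers the barrier, counted from the separated molecules, by 1.9 kcal/mol. Next, in electronic energy in the gas phase, the change from B3LYP-D3(BJ)/def2-SVP to PBE0-D3(BJ)/def2-TZVP//B3LYP-D3(BJ)/def2-SVP raises the barrier, counted from the separated molecules, by 3.8 kcal/mol. Then, in electronic energy in the gas phase, the change from B3LYP-D3(BJ)/def2-SVP to M06-2X/6-311+G(d,p)//B3LYP-D3(BJ)/def2-SVP raises the barrier, counted from the separated molecules, by 4.6 kcal/mol. For the level after that, in electronic energy in the gas phase, the change from B3LYP-D3(BJ)/def2-SVP to M06-2X/def2-TZVP//B3LYP-D3(BJ)/def2-SVP raises the barrier, counted from the separated molecules, by 9.0 kcal/mol. Finally, in electronic energy in the gas phase, the change from B3LYP-D3(BJ)/def2-SVP to ωB97X-D/def2-SVP//B3LYP-D3(BJ)/def2-SVP raises the barrier, counted from the separated molecules, by 4.8 kcal/mol.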